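Bonds to make and break, by label, in `[Cl:6][C:7][Cl:3].C[C:2]#[C:8]C(F)F>>C[C:2]1=[C:8](C(F)F)[C@:7]1([Cl:6])[Cl:3]`: C7-C2 and C7-C8 are the two that form, C2-C8 goes from triple to double, and every other bond is kept as drawn.

The step drawn here, read from left to right, is an addition of a singlet carbene to an alkyne (a cyclopropene forms).

Note to self: go through the molecules one at a time. The carbene is `[Cl:6][C:7][Cl:3]`. C7 carries Cl6 and Cl3 and nothing else, so it has two bonds in all and bears no hydrogen. The alkyne is `C[C:2]#[C:8]C(F)F`, a chain of four carbons, with C2 and C8 as the two carbons of the triple bond. C2 bears a methyl group. C8 bears a difluoromethyl group, which is one carbon carrying two fluorines and one hydrogen. So the fluorines sit on the carbon next to C8, on neither of the alkyne carbons themselves. The two ends of the triple bond are therefore unlike as drawn: methyl at C2, difluoromethyl at C8.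

The product is `C[C:2]1=[C:8](C(F)F)[C:7]1([Cl:6])[Cl:3]`. C7 is joined to both C2 and C8, so a ring closes. That ring has three members, C2, C8 and C7, and C2-C8 is its double bond. The methyl group stays on C2 and the difluoromethyl group stays on C8. C7 now has four bonds, to C2, C8, Cl6 and Cl3. Both chlorines are on C7 on both sides of the arrow. No atom leaves: everything in the two partners ends up in the product.

Bookkeeping at the reacting atoms: C7 goes from two bonds to four. C2 and C8 each take on one bond to C7 and give up one of the three bonds between them. Both new bonds start at the same atom and end at different alkyne carbons, C7-C2 at the methyl end and C7-C8 at the difluoromethyl end. So there are two separate forming bonds to track in the same step, and on the path from the saddle point down to both ends I want to keep them apart, each under its own label.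

At B3LYP-D3(BJ)/def2-SVP in the gas phase: electronic energies, counted from the complex of the two partners; a bond's progress is the share made of its change in Wiberg bond order between the path's two ends. The barrier comes to 2.2 kcal/mol, the reaction energy to -66.0 kcal/mol. At the saddle point C7-C2 measures 2.17 Å (bond order 0.27) and C7-C8 measures 2.58 Å (bond order 0.24). On the mean the two forming bonds have come 22% of their way at the saddle point; the 45 steps of its class computed alike show a median of 26%, eight of ten between 18% and 31%: this step lies inside that span. Cut in two at their median reaction energy, -66.8 kcal/mol, these steps part so: the more downhill half has its saddle points at a median of 26%, the other half at 24%: 2 points apart, the more downhill half the further along, but step by step the tie runs the other way (a correlation of +0.56 between reaction energy and progress): in this class the two halves do not part clearly; this step is of the less downhill half. Taken class by class, 87 classes computed alike: the classes' saddle points lie at a median of 27% in the third with the most downhill median reaction energies (-107.9 kcal/mol to -31.5 kcal/mol), 39% in the middle third, 51% in the third at the uphill end (-9.5 kcal/mol to +39.7 kcal/mol); this step's class, at -66.8 kcal/mol, belongs to the first third; for related steps textbooks know this direction, the more downhill the earlier the saddle point, as the Hammond postulate; inside this step's own class, as said, the halves do not show it. Within 8 points of the median of this step's class: there lie eight of ten or more of its steps, and so much a next step of the class has to allow for.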